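Two paths start from the same pair of molecules, and as a synthetic chemist I want the drawing in front of me before any number. The reaction as drawn is `C[N+:9](=[CH2:8])[CH2-:5].C[C:3](C1OCCO1)=[CH2:4]>>C[N:9]1[CH2:8][CH2:4][C@:3](C)(C2OCCO2)[CH2:5]1`. One partner is `C[N+:9](=[CH2:8])[CH2-:5]`, the dipole: N9 carries a methyl group and a positive formal charge, and it links two methylene ends, C8 and C5, with a negative formal charge drawn on C5. The other partner is `C[C:3](C1OCCO1)=[CH2:4]`, an alkene. Its C3 carries a methyl group and a five-membered ring with two oxygens, and its C4 is a plain methylene end.

Reading across the arrow, two bonds form: C8-C4 and C5-C3. C8-N9 drops to a single bond, and C4-C3 drops to a single bond. The formal charges are gone in the product, `C[N:9]1[CH2:8][CH2:4][C@:3](C)(C2OCCO2)[CH2:5]1`, where N9, C8, C4, C3 and C5 make up a ring of five atoms. C3 now has four carbon neighbours: its methyl group, the carbon of the oxygen ring, C4 and C5.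

Both paths make these same two bonds and lead to this same drawn product, so the bonds give no way of telling them apart. What separates them is the name. One path is endo and the other exo, and the methyl group on the alkene is the reference group for those names.

That leaves some plain questions. Do the two new bonds keep pace with each other at each transition state? Where on the path does each transition state stand? How high is each barrier, and what is the gap between them? Do the bonds or charges at the two transition states differ?

Start with the endo path and its ring of five reacting atoms, where the pair to watch is C8-C4 and C5-C3. To put a figure on how far a bond has changed, note that bond orders are Wiberg bond orders in the IAO basis and charges are IAO charges, at B3LYP-D3(BJ)/def2-SVP. For this pair, at the endo transition state, C8-C4 and C5-C3 are about equally far along. Now the exo path, with its own C8-C4 and C5-C3. There, at the exo transition state, C8-C4 and C5-C3 are about equally far along.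

Next comes the position of these structures along the reaction. In the calculation, the transition state is early in both paths.

Now for the heights of the two barriers, and for these, what follows is electronic energy at ωB97M-V/def2-TZVP on geometries from B3LYP-D3(BJ)/def2-SVP in the gas phase, with each barrier counted from the separated molecules, wherever nothing else is named. Setting the two paths side by side, from the exo path to the endo path the barrier in electronic energy above the separated molecules at ωB97M-V/def2-TZVP//B3LYP-D3(BJ)/def2-SVP in the gas phase goes up by 1.3 kcal/mol, from -2.3 kcal/mol to -1.0 kcal/mol. On those figures, the exo path is favoured over the endo path, of the paths computed.

Back at the two transition states, what can be compared between them? Looking at the new bonds and the four carbons that join up, the two paths are about the same in the share of its change in bond order that C8-C4 has made, the share of its change in bond order that C5-C3 has made, the charge on C8, the charge on C5, the charge on C4 and the charge on C3, all at the transition state.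

Then there is the far end of each path, the finished ring. Here, the reaction energy in electronic energy between the separate, relaxed molecules of the two sides at ωB97M-V/def2-TZVP//B3LYP-D3(BJ)/def2-SVP in the gas phase on the exo path, -75.5 kcal/mol, and that on the endo path, -75.5 kcal/mol, are about the same.

One further look goes to the method that supplied the geometries, and with it, the barrier in electronic energy above the separated molecules at B3LYP-D3(BJ)/def2-SVP in the gas phase on the endo path, -4.3 kcal/mol, is higher than that on the exo path, -6.5 kcal/mol.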